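Start with what sits on the carbons that will react. The ring has six atoms, four nitrogens and two carbons. One ring carbon carries a methylene group with a methyl ester on it, and the other ring carbon carries a lone hydrogen. The alkyne is just as lopsided: one end carries a methoxy group, the other end a hydrogen. The step as drawn runs `COC(=O)C[c:7]1[n:11][n:1][cH:6][n:9][n:10]1.CO[C:5]#[CH:2]>>COC(=O)C[C@@:7]12[N:11]=[N:1][C@@H:6]([N:9]=[N:10]1)[CH:2]=[C:5]2OC`.

As drawn, from left to right, this step is a Diels-Alder reaction of an azine with an alkyne.

C7-C5 and C6-C2 are the two bonds that form, so the methoxy carbon C5 ends up on the ester-bearing C7, and C2 with its hydrogen ends up on C6. The product is a bridged bicycle with C7 and C6 at the bridgeheads, tied by three two-atom bridges. As drawn, N11-N1 and N10-N9 are double bonds there, C5-C2 is a double bond where the alkyne had a triple one, and C7-N11, C7-N10, N1-C6 and N9-C6 are single bonds.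

The saddle point and the minima on both sides were optimised at B3LYP-D3(BJ)/def2-SVP, and every other level here is a single point on those structures. As a planner of syntheses, I have three questions. How high is the barrier at each level? How much energy does the step give at each level? How far does each level stand from the number at the level of the structures?

Energies are given in electronic energy at B3LYP-D3(BJ)/def2-SVP in the gas phase and a barrier is counted from the separated molecules, unless something else is named.

The calculation starts us at a 9.0 kcal/mol barrier above the separated molecules, in electronic energy at B3LYP-D3(BJ)/def2-SVP in the gas phase. With the dispersion term left off, the computed figure is an 18.0 kcal/mol barrier above the separated molecules, in electronic energy at B3LYP/def2-SVP//B3LYP-D3(BJ)/def2-SVP in the gas phase. Next comes a 13.5 kcal/mol barrier above the separated molecules, in electronic energy at B3LYP-D3(BJ)/def2-TZVP//B3LYP-D3(BJ)/def2-SVP in the gas phase. Among the other functionals, one single point returns a 17.3 kcal/mol barrier above the separated molecules, in electronic energy at M06-2X/def2-TZVP//B3LYP-D3(BJ)/def2-SVP in the gas phase. Another returns a 10.6 kcal/mol barrier above the separated molecules, in electronic energy at PBE0-D3(BJ)/def2-TZVP//B3LYP-D3(BJ)/def2-SVP in the gas phase. The last one returns a 16.7 kcal/mol barrier above the separated molecules, in electronic energy at ωB97M-V/def2-TZVP//B3LYP-D3(BJ)/def2-SVP in the gas phase.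

Now the energy of the whole step, in the same sequence. The starting entry is a reaction energy of -49.1 kcal/mol between the separate, relaxed molecules of the two sides, in electronic energy at B3LYP-D3(BJ)/def2-SVP in the gas phase. With the dispersion term left off, the entry is a reaction energy of -40.3 kcal/mol between the separate, relaxed molecules of the two sides, in electronic energy at B3LYP/def2-SVP//B3LYP-D3(BJ)/def2-SVP in the gas phase. Next comes a reaction energy of -43.0 kcal/mol between the separate, relaxed molecules of the two sides, in electronic energy at B3LYP-D3(BJ)/def2-TZVP//B3LYP-D3(BJ)/def2-SVP in the gas phase. The remaining single points give a reaction energy of -45.6 kcal/mol between the separate, relaxed molecules of the two sides, in electronic energy at M06-2X/def2-TZVP//B3LYP-D3(BJ)/def2-SVP in the gas phase. Then there is a reaction energy of -53.2 kcal/mol between the separate, relaxed molecules of the two sides, in electronic energy at PBE0-D3(BJ)/def2-TZVP//B3LYP-D3(BJ)/def2-SVP in the gas phase. The final entry is a reaction energy of -49.1 kcal/mol between the separate, relaxed molecules of the two sides, in electronic energy at ωB97M-V/def2-TZVP//B3LYP-D3(BJ)/def2-SVP in the gas phase.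

That leaves the distance of each barrier from the starting number. Take the dispersion term on its own: at B3LYP-D3(BJ)/def2-SVP, in electronic energy, the D3(BJ) dispersion term lowers the barrier, counted from the separated molecules, by 9.0 kcal/mol. For the basis set, in electronic energy in the gas phase, the change from B3LYP-D3(BJ)/def2-SVP to B3LYP-D3(BJ)/def2-TZVP//B3LYP-D3(BJ)/def2-SVP raises the barrier, counted from the separated molecules, by 4.5 kcal/mol. For the next single point, in electronic energy in the gas phase, the change from B3LYP-D3(BJ)/def2-SVP to M06-2X/def2-TZVP//B3LYP-D3(BJ)/def2-SVP raises the barrier, counted from the separated molecules, by 8.3 kcal/mol. For the one behind it, in electronic energy in the gas phase, the change from B3LYP-D3(BJ)/def2-SVP to PBE0-D3(BJ)/def2-TZVP//B3LYP-D3(BJ)/def2-SVP raises the barrier, counted from the separated molecules, by 1.6 kcal/mol. And for the final one, in electronic energy in the gas phase, the change from B3LYP-D3(BJ)/def2-SVP to ωB97M-V/def2-TZVP//B3LYP-D3(BJ)/def2-SVP raises the barrier, counted from the separated molecules, by 7.7 kcal/mol.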